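`CC[C@]1(C(=O)OC)C[C@H:5]2[CH:4]=[CH:6][C@@H:1]1[C:2](=O)[O:7]2>>O=[C:2]=[O:7].CC[C@]1(C(=O)OC)C[CH:5]=[CH:4][CH:6]=[CH:1]1`

`COC(=O)[C@@]1(F)C[C@H:5]2[CH:4]=[CH:6][C@@H:1]1[C:2](=O)[O:7]2>>O=[C:2]=[O:7].COC(=O)[C@@]1(F)C[CH:5]=[CH:4][CH:6]=[CH:1]1`

The two reactions shown share their class: either one, taken from left to right as drawn, is a retro-Diels-Alder loss of carbon dioxide from the bicyclic adduct of a 2-pyrone and an alkene.

The ethyl member and the fluoro member share one skeleton and one change of bonds. Each left-hand side is a single bicyclic molecule: a six-membered carbon ring spanned by a bridge of a carbonyl carbon and an oxygen atom. Each right-hand side holds two molecules, carbon dioxide and a monocyclic cyclohexadiene that carries the ester group and the varied group. The bridge atoms are C2 and O7: on the left-hand side, C2 is bonded to C1 and O7 to C5, and C6 and C4 are joined by a double bond. Two bonds break in each reaction, C1-C2 and C5-O7. C2 and O7 stand in the carbon dioxide on the right-hand side, where O7-C2 rises to a double bond. In the carbon ring, C1-C6 rises to a double bond and C4-C5 rises to a double bond, while C6-C4 drops to a single bond.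

The one group that differs is an ethyl group in the ethyl member and a fluorine atom in the fluoro member. On the left-hand side it stands on the ring carbon bonded to C1, the carbon that also bears the ester group, and a methylene carbon lies between that carbon and C5. On the right-hand side the same carbon is bonded to C1, now an end of the C1-C6 double bond, and the methylene carbon links it to C5, an end of the C4-C5 double bond.

Which member has the lower, that is the more negative, reaction energy is said only for differences above 1.0 kcal/mol; structures are not part of the comparison: reactants and products are those of B3LYP-D3(BJ)/def2-SVP, and so are the harmonic frequencies; a reaction energy is, for both members, the difference between the separate, relaxed molecules of the two sides, left-hand side subtracted from right-hand side; the reaction energies compared come from the single level B3LYP-D3(BJ)/def2-SVP, for the gas phase; in the free energies the temperature is 298.15 K and each molecule is an ideal gas at 1 atm; both reactions split one molecule into two; the entropy gained with the new free motion enters only the free energy, with a minus sign.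

For the reaction energy in electronic energy the calculation returns -1.6 kcal/mol for the ethyl member and -3.9 kcal/mol for the fluoro member; the fluoro member's reaction energy is the lower of the two, by 2.3 kcal/mol.

The ethyl member has a reaction energy of -17.1 kcal/mol in free energy, the fluoro member one of -19.2 kcal/mol, so that the fluoro member lies 2.1 kcal/mol lower.

On paper, the fluoro member's reaction forwards and the ethyl member's backwards add up to an exchange, whose energy is the fluoro member's reaction energy less the ethyl member's.

The ethyl member's reaction energy shifts by -15.5 kcal/mol between electronic energy and free energy; the fluoro member's shifts by -15.3 kcal/mol: the difference goes from -2.3 kcal/mol to -2.1 kcal/mol, a change of 0.2 kcal/mol.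

Within the class (107 counted pairs from 109 reactions), one reaction energy shifts by 15.3 kcal/mol and a pair's difference by 0.3 kcal/mol (median sizes); in eight pairs out of ten the difference changes by 0.8 kcal/mol at most; of 50 pairs with a lower member in electronic energy, that member is still the lower in free energy in 47, the other one in none, and the call is too close in 3; this pair is one of the pairs counted for the class.

Looking ahead to the next pair of this class, the difference in electronic energy serves as the estimate in free energy, to within 0.8 kcal/mol eight times out of ten; the ranking is kept in 47 of 50 ranked pairs; for a single reaction energy the median shift is 15.3 kcal/mol: at least twice a difference's 0.3 kcal/mol; whether the harmonic treatment is right in itself, these counts do not say.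

Held against that rule, this pair's difference changes by 0.2 kcal/mol, within the rule's 0.8 kcal/mol; and the fluoro member keeps the lower reaction energy from electronic energy to free energy.

How often such an estimate holds was counted on some computed cases of the class; for further cases it may hold less often.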